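`COC(=O)[C:4]1=[C:8](C2CC2)[CH2:9][N:6]=[N:1][CH2:7]1`

You have an ester group on C4 and a cyclopropyl group on C8, and both of those carbons are reacting atoms: `COC(=O)[C:4]1=[C:8](C2CC2)[CH2:9][N:6]=[N:1][CH2:7]1>>COC(=O)[C:4]([C:8](C1CC1)=[CH2:9])=[CH2:7].[N:6]#[N:1]`. The step drawn here, read from left to right, is a retro-Diels-Alder loss of dinitrogen from a 3,6-dihydropyridazine to a diene.

What is the reactant? Count round the ring: C4, C8, C9, N6, N1, C7. That makes six atoms, two of them nitrogens bonded to each other. Within that ring you find two double bonds, C4-C8 and N1-N6, and the other four ring bonds are single. What sits on the remaining reacting carbons? C9 and C7 are both methylene carbons, each with two hydrogens, and each is joined to one ring nitrogen: C9 to N6, C7 to N1. Neither nitrogen bears a substituent. The two halves of the ring differ only in what stands on the alkene carbons: the ester group on C4, which is bonded to C7, and the cyclopropyl group on C8, which is bonded to C9.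

Which bonds break? C9-N6 and C7-N1, the two carbon-nitrogen bonds of the ring. And what happens to the bonds that remain? N1-N6 rises to a triple bond, and those two atoms leave as dinitrogen. C9-C8 rises to a double bond, C4-C7 rises to a double bond, and C8-C4 drops to a single bond. What is new in the organic product is an open chain with two methylene ends, C7 on C4 and C9 on C8, while the ester group and the cyclopropyl group stay on the two inner carbons.

Both barriers are electronic energies in the gas phase, counted from the reactant at its lowest located minimum, on geometries from B3LYP-D3(BJ)/def2-SVP. From M06-2X/def2-TZVP to ωB97M-V/def2-TZVP this step's barrier goes from 15.0 kcal/mol to 15.7 kcal/mol: by +0.7 kcal/mol. Eight of ten of the 326 steps of its class computed alike show a move between +0.9 kcal/mol and +1.5 kcal/mol, with a median of +1.1 kcal/mol: this step lies under the lower end of that span. In eight of ten or more of these steps the class's median, added to the barrier at M06-2X/def2-TZVP, gave the barrier at ωB97M-V/def2-TZVP to within 0.4 kcal/mol: on a next step of the class computed alike allow for that much. Held against this step: the sum, 16.1 kcal/mol, lies 0.4 kcal/mol from the barrier at ωB97M-V/def2-TZVP, 15.7 kcal/mol: inside the allowance.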